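Notes to self on one cycloaddition, forecast set beside calculation. The forecaster could see the two drawn reactants, the drawn product, the list of bonds that change, and the method that was going to be used. It could see no energy, no distance and no bond order. Everything it said had to come from the drawings.

What the drawings show: partner A is `[CH2:7]=[CH:5][C:1](=[CH2:4])C`, which bears C1, C4, C5 and C7, and partner B is `[CH2:8]=[CH:2]C(=O)C(F)(F)F`, which bears C2 and C8. The whole step is `C[C:1]([CH:5]=[CH2:7])=[CH2:4].O=C(C(F)(F)F)[CH:2]=[CH2:8]>>C[C:1]1=[CH:5][CH2:7][CH2:8][C@H:2](C(=O)C(F)(F)F)[CH2:4]1`. The product `C[C:1]1=[CH:5][CH2:7][CH2:8][C@H:2](C(=O)C(F)(F)F)[CH2:4]1` holds a ring of six carbon atoms as drawn. C7-C8 forms and C4-C2 forms. C5-C1 rises to a double bond. C7-C5 drops to a single bond, C1-C4 drops to a single bond, and C8-C2 drops to a single bond. C1 bears the methyl group, and C2 bears the trifluoromethyl ketone group. In the product C1 and C2 are linked through the methylene C4.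

Now the retold reasoning. The forecaster reasoned that the trifluoromethyl ketone group pulls electron density out of the vinyl group. It thought that C8 would therefore be the electron-poor end and the place where the other molecule attaches most tightly. C2 was expected to trail. On the lengths, the forecaster expected C7-C8 to be the shorter contact at the saddle point and C4-C2 the longer one. On the barrier, the forecaster argued that this way of pairing the ends is the less favourable match of polarities, and that this mismatch should cost something. It judged that the ketone group activates the vinyl group enough that the barrier should stay moderate. It assumed that bringing two molecules into one would add an entropy cost on top of the enthalpic part. On the position, the forecaster reasoned that an activated vinyl ketone and a strongly exergonic reaction should put the transition state early, with both new bonds expected to be still long.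

On to the calculated geometry. At the saddle point the reacting atoms form a ring of six atoms, in the exo arrangement, with the ketone carbonyl group s-cis to the reacting C8-C2 double bond. The optimised structure has a C7-C8 distance of 2.04 Å at the transition state. The forecast of 2.08 Å for C7-C8 is 0.04 Å longer than the calculated value and counts as a hit. The other new bond comes out with a C4-C2 distance of 2.57 Å. For this second contact, the forecast of 2.50 Å for C4-C2 is 0.07 Å shorter than the calculated value and counts as a hit. For reference, the finished ring shows a C7-C8 distance of 1.54 Å at the product end of the path and a C4-C2 distance of 1.56 Å.

Next question: how far along are the bonds? A convention is needed here: by bond order is meant the Wiberg bond order in the IAO basis, by charge the IAO charge, at B3LYP-D3(BJ)/def2-SVP. In the calculation C7-C8 stands at 47% of its change in bond order at the transition state, while C4-C2 stands at 23% of its change in bond order. Averaged, the two forming bonds have made 35% of their change in bond order on average. As to where the saddle point lies on the way from reactants to product, the blind forecast that the transition state would be early holds: the transition state is early.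

A side note on charge flow between the two molecules: partner A has given up 0.17 e of charge at the transition state. The frontier orbitals go with that note: the gap from the HOMO of partner A to the LUMO of partner B at B3LYP-D3(BJ)/def2-SVP, 3.7 eV, is smaller than the gap from the HOMO of partner B to the LUMO of partner A at B3LYP-D3(BJ)/def2-SVP, 7.2 eV.

Finally the energies. The convention: energies are given in free energy (low modes after Grimme, 1 M) at ωB97M-V/def2-TZVP//B3LYP-D3(BJ)/def2-SVP in the gas phase, unless something else is named, and a barrier is counted from the separated molecules. The overall step comes with a reaction energy of -29.2 kcal/mol in free energy (low modes after Grimme, 1 M) between the separate, relaxed molecules of the two sides at ωB97M-V/def2-TZVP//B3LYP-D3(BJ)/def2-SVP in the gas phase. The climb to the saddle point is a barrier in free energy (low modes after Grimme, 1 M) above the separated molecules at ωB97M-V/def2-TZVP//B3LYP-D3(BJ)/def2-SVP in the gas phase that comes to 28.4 kcal/mol. Against that number, the blind forecast of 22.5 kcal/mol for the barrier in free energy (low modes after Grimme, 1 M) above the separated molecules at ωB97M-V/def2-TZVP//B3LYP-D3(BJ)/def2-SVP in the gas phase lies 5.9 kcal/mol under the calculated value.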